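`C[C:2](=[O:3])[N:8](c1ccccc1Cl)[SiH3:9]>>C/[C:2]([O:3][SiH3:9])=[N:8]\c1ccccc1Cl`

`CC[N:8]([SiH3:9])[C:2](C)=[O:3]>>CC/[N:8]=[C:2](\C)[O:3][SiH3:9]`

Read from left to right, both reactions drawn here are of one class: each is a 1,3-shift of a silyl group from nitrogen to oxygen.

Both members share one core: C2 carries a methyl group, a double bond to O3 and a single bond to N8, and N8 carries the silyl group through Si9. Each starting molecule is an amide with a silyl group on its nitrogen. The four reacting atoms are the same in both reactions. The Si9-O3 bond forms and the Si9-N8 bond breaks. In the same step, N8-C2 rises to a double bond and C2-O3 drops to a single bond. The one difference between the reactions is the third group on N8. In the 2-chlorophenyl member it is a benzene ring, joined to N8 through one ring carbon, with a chlorine on the ring carbon next to that one. In the ethyl member it is a two-carbon chain, joined to N8 through its methylene carbon. In each case the varied group stands directly on N8, an atom that gives up its bond to silicon, and none of the group's own bonds is made or broken. Each product has a carbon-nitrogen double bond between C2 and N8, with the methyl group and O3 on C2, the silyl group on O3 and the varied group on N8.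

The numbers compared are barriers at B3LYP-D3(BJ)/def2-SVP in the gas phase; which barrier is the lower is said only for gaps over 1.0 kcal/mol; the two barriers have the same kind of zero: the reactant at its lowest located minimum; the geometries come from B3LYP-D3(BJ)/def2-SVP for both kinds of energy, the harmonic frequencies from the same level; for the free energies every molecule counts as an ideal gas at 1 atm and 298.15 K.

The 2-chlorophenyl member's barrier stands at 13.5 kcal/mol and the ethyl member's at 13.6 kcal/mol in electronic energy; with 0.1 kcal/mol between the two, the barriers are too close to call.

In free energy one finds a barrier of 13.9 kcal/mol for the 2-chlorophenyl member and of 12.8 kcal/mol for the ethyl member: the two lie 1.1 kcal/mol apart, and the ethyl member has the lower barrier.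

Between electronic energy and free energy the two barriers move by +0.4 kcal/mol (the 2-chlorophenyl member) and -0.8 kcal/mol (the ethyl member); taken as the ethyl member's barrier less the 2-chlorophenyl member's, the gap is +0.1 kcal/mol in electronic energy and -1.1 kcal/mol in free energy, a move of 1.2 kcal/mol.

Taking the counted pairs of the class together, 236 pairs of 163 reactions, a barrier's move has a median size of 0.6 kcal/mol, a gap's move one of 0.5 kcal/mol, and eight of ten gaps move by no more than 1.2 kcal/mol; where the gap is called in electronic energy, in 158 pairs, the order holds in free energy in 127, turns in 2 and is too close to call in 29; this pair is one of those counted.

If a further pair of this class is in question, carry the gap over from electronic energy to free energy unchanged and allow 1.2 kcal/mol, which covers eight cases of ten; a barrier by itself moves by 0.6 kcal/mol in the median, more than a gap (0.5 kcal/mol) but less than twice as far; these numbers leave aside how near the harmonic treatment comes to the truth.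

For this pair the gap's move is 1.2 kcal/mol: within the 1.2 kcal/mol that covers eight cases of ten; the order of the two is too close to call in electronic energy and called in free energy, with the ethyl member the lower.

How often such an estimate holds was counted on some computed cases of the class; for further cases it may hold less often.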